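Let us put the step on the board: `Fc1ccc([C:4]#[N+:2][CH2-:6])cc1.CCOC[C:3]#[CH:1]>>CCOC[C:3]1=[CH:1][C:4](c2ccc(F)cc2)=[N:2][CH2:6]1`. Two bonds have to be made, C4-C1 and C6-C3, and on the drawing no atom parts from a neighbour. C1-C3 and N2-C4 are each drawn triple on the left and double on the right. Let us read the two partners atom by atom. In `[CH2-:6][N+:2]#[C:4]c1ccc(F)cc1`, N2 carries a formal plus charge, C6 is a methylene end with a formal minus charge, and C4 carries the fluorophenyl ring. In `[CH:1]#[C:3]COCC`, C1 is the terminal carbon with its hydrogen, and C3 carries the ethoxymethyl chain. Going round `CCOC[C:3]1=[CH:1][C:4](c2ccc(F)cc2)=[N:2][CH2:6]1` by the labels, we pass C3, C1, C4, N2 and C6 and arrive back at C3. That makes a five-membered ring, and the formal charges are gone.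

The step drawn here, read from left to right, is a 1,3-dipolar cycloaddition of a nitrile ylide to an alkyne.

We locate the saddle point and the minima on both sides at B3LYP-D3(BJ)/def2-SVP, and each other level we use is a single point on those structures. Three questions now go up on the board. How high is the saddle point? How far does that number differ from level to level? And what energy separates the two sides of the step?

We need a convention for all that comes: unless something else is named, an energy here is an electronic energy at B3LYP-D3(BJ)/def2-SVP in the gas phase, and a barrier is counted from the separated molecules. On the optimised structures, the calculation gives a 4.4 kcal/mol barrier at B3LYP-D3(BJ)/def2-SVP in the gas phase, in electronic energy, above the separated molecules. Now we take the three single points in turn. The first of them gives a 7.2 kcal/mol barrier at M06-2X/6-311+G(d,p)//B3LYP-D3(BJ)/def2-SVP in the gas phase, in electronic energy, above the separated molecules. From the second comes a 4.7 kcal/mol barrier at PBE0-D3(BJ)/def2-TZVP//B3LYP-D3(BJ)/def2-SVP in the gas phase, in electronic energy, above the separated molecules. The third brings a 7.4 kcal/mol barrier at ωB97M-V/def2-TZVP//B3LYP-D3(BJ)/def2-SVP in the gas phase, in electronic energy, above the separated molecules.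

Now we turn to the two sides of the step, with the levels in the same sequence. The optimisation level itself has a -95.4 kcal/mol reaction energy at B3LYP-D3(BJ)/def2-SVP in the gas phase, in electronic energy, between the separate, relaxed molecules of the two sides. The first single point yields a -94.7 kcal/mol reaction energy at M06-2X/6-311+G(d,p)//B3LYP-D3(BJ)/def2-SVP in the gas phase, in electronic energy, between the separate, relaxed molecules of the two sides. We write down a -101.2 kcal/mol reaction energy at PBE0-D3(BJ)/def2-TZVP//B3LYP-D3(BJ)/def2-SVP in the gas phase, in electronic energy, between the separate, relaxed molecules of the two sides for the second. The third gives a -97.8 kcal/mol reaction energy at ωB97M-V/def2-TZVP//B3LYP-D3(BJ)/def2-SVP in the gas phase, in electronic energy, between the separate, relaxed molecules of the two sides.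

Let us go back to the barriers and set each single point against the optimisation level, keeping the same sequence. We begin with the first column on the board. With B3LYP-D3(BJ)/def2-SVP as the reference, M06-2X/6-311+G(d,p)//B3LYP-D3(BJ)/def2-SVP gives a barrier, counted from the separated molecules, that is 2.8 kcal/mol higher, in electronic energy in the gas phase. The second column comes next. With B3LYP-D3(BJ)/def2-SVP as the reference, PBE0-D3(BJ)/def2-TZVP//B3LYP-D3(BJ)/def2-SVP moves the barrier, counted from the separated molecules, by no more than 0.3 kcal/mol, which counts as about the same, in electronic energy in the gas phase. That leaves the third column. With B3LYP-D3(BJ)/def2-SVP as the reference, ωB97M-V/def2-TZVP//B3LYP-D3(BJ)/def2-SVP gives a barrier, counted from the separated molecules, that is 3.0 kcal/mol higher, in electronic energy in the gas phase.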